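`C[N+:7](C)([O-:3])[CH2:6]/[CH:1]=[CH:2]/C(F)F>>C[N:7](C)[O:3][C@H:2](C(F)F)[CH:1]=[CH2:6]`

`C[N+:7](C)([O-:3])[CH2:6]/[CH:1]=[CH:2]/C1CC1>>C[N:7](C)[O:3][C@@H:2](C1CC1)[CH:1]=[CH2:6]`

The two reactions drawn here belong to one class: read from left to right, each is a [2,3]-Meisenheimer rearrangement of an allylic amine oxide.

Same in both: the nitrogen end and the allyl chain. Each reactant has N7 carrying two methyl groups, O3 and the methylene carbon C6, with a formal plus charge on N7 and a formal minus charge on O3. From C6 the chain runs to C1, and C1 is double-bonded to C2, with a trans double bond as drawn. Bond changes, for both reactions at once: C2-O3 forms and C6-N7 breaks. C1-C6 rises to a double bond, and C2-C1 drops to a single bond. The nitrogen-oxygen bond is present on both sides of the arrow.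

The one change is the group on C2, directly on an atom that gains a bond. In the difluoromethyl member, C2 carries a carbon with two fluorines and one hydrogen; in the cyclopropyl member, it carries a ring carbon. That ring is a three-membered carbon ring.

Products: neutral, with no formal charges left. N7 keeps its two methyl groups and is bonded to O3, and O3 is bonded to C2. C2 holds its hydrogen, the varied group and a vinyl group built from C1 and C6, with C6 as the terminal methylene. C2 is a stereocentre in both products as drawn.

The numbers compared are electronic energies at B3LYP-D3(BJ)/def2-SVP; the geometries come from the gas phase for both media; at 1.0 kcal/mol or less a gap counts as too close to call; either member's barrier starts from the reactant at its lowest located minimum.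

The barriers in the gas phase are 8.6 kcal/mol for the difluoromethyl member and 9.9 kcal/mol for the cyclopropyl member, a gap of 1.3 kcal/mol with the difluoromethyl member as the lower.

The difluoromethyl member comes to a barrier of 11.5 kcal/mol in a conductor-like polarizable continuum model of toluene, the cyclopropyl member to one of 12.6 kcal/mol: the difluoromethyl member has the lower barrier, by 1.1 kcal/mol.

Between the gas phase and the conductor-like model of toluene the two barriers move by +2.9 kcal/mol (the difluoromethyl member) and +2.7 kcal/mol (the cyclopropyl member); the gap, the cyclopropyl member's barrier less the difluoromethyl member's, goes from +1.3 kcal/mol to +1.1 kcal/mol: a move of 0.2 kcal/mol.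

With 196 pairs of 103 reactions of this class counted, barriers move by 2.3 kcal/mol in the median, gaps by 0.5 kcal/mol, each taken without its sign; in eight of ten pairs the gap moves by 0.8 kcal/mol at most; the order that is called in the gas phase, in 110 pairs, stands in the conductor-like model of toluene in 103, is turned round in none and is too close to call in 7; this pair is among those counted.

If a further pair of this class is in question, the gap in the gas phase stands for the gap in the conductor-like model of toluene, give or take 0.8 kcal/mol in eight cases of ten; a single barrier is another matter: its median move, 2.3 kcal/mol, is at least twice the gap's, 0.5 kcal/mol; how true the continuum model is lies outside these numbers.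

Worked on this pair: a move of 0.2 kcal/mol, within the allowance of 0.8 kcal/mol; the difluoromethyl member has the lower barrier in the gas phase and in the conductor-like model of toluene alike: the order holds.

How often such an estimate holds was counted on some computed cases of the class; for further cases it may hold less often.

B3LYP-D3(BJ)/def2-SVP puts the gas-phase barriers too low: on the same geometries ωB97M-V/def2-TZVP gives 19.4 kcal/mol for the difluoromethyl member and 20.1 kcal/mol for the cyclopropyl member.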